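The forecaster could see the drawn reaction, `[H]/N=C/[NH:4][C:1](=O)[CH3:2]>>[CH4:2].[H]/N=C/[N:4]=[C:1]=O`, and the bonds that change; no computed length, bond order, charge or energy was at hand. As drawn, the reactant `[H]/N=C/[NH:4][C:1]([CH3:2])=O` carries H4 on N4, and N4 is bonded to the carbonyl carbon C1, which bears the methyl carbon C2. Between reactant and products N4-H4 breaks, C2-C1 breaks and C2-H4 forms. The products are `[CH4:2]` and `[H]/N=C/[N:4]=[C:1]=O`. The reacting atoms N4, C1, C2 and H4 form a ring of four atoms at the transition state.

The forecaster reasoned that so small a ring should be costly to reach. It thought a saturated methyl carbon would accept a hydrogen poorly, because that carbon would have no orbital to offer until its bond to C1 had given way. A high barrier was therefore expected. The forecaster argued that several features should pull the value down within the range it had in mind. It thought the imine group next to N4 would make H4 more acidic and would stabilise the developing nitrogen-carbon double bond. It also assumed that a pure functional with a small basis would give low barriers. For the geometry, the forecaster pictured C2-C1 stretched enough that the methyl group could turn toward H4. The hydrogen was expected to have left N4 only in part, and to sit closer to nitrogen than to carbon. Weighing the carbon-carbon cleavage against the hydrogen transfer, the forecaster judged that the transition state would be central.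

Bond orders (Wiberg, IAO basis) and IAO charges are ours, at B3LYP-D3(BJ)/def2-SVP on the geometries of the data set of Grambow, Pattanaik and Green, as is any energy named at that level. The saddle point and the energies at B97-D3/def2-mSVP are that set's own: electronic energies in the gas phase, each side as the set optimised it, the molecules of a side together as one complex. The set checked that the motion of the imaginary mode fits the bonds that change, and it reports no path followed down from the saddle point.

The geometry comes first. The optimised structures have C2-C1 measuring 1.52 Å in the reactant and C2-C1 measuring 1.98 Å at the transition state. For this carbon-carbon distance, the forecast of 2.10 Å for C2-C1 came out 0.12 Å too long, which counts as a hit. The bond from nitrogen to hydrogen shows N4-H4 measuring 1.02 Å in the reactant and N4-H4 measuring 1.35 Å at the transition state. The forecast of 1.25 Å for N4-H4 came out 0.10 Å too short, which counts as a hit. On the other side of H4 the saddle point has C2-H4 measuring 1.37 Å, to be set beside C2-H4 measuring 1.10 Å in the products' complex.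

The bond orders say how far each bond has changed at the saddle point: N4-H4 stands at 59% of its change in bond order at the transition state, C2-C1 stands at 55% of its change in bond order, and C2-H4 stands at 38% of its change in bond order. For the two bonds to H4, N4-H4 is further along than C2-H4 at the transition state. The fourth side of the ring, C1-N4, carries a C1-N4 bond order of 1.43 at the transition state. Averaged, the three forming and breaking bonds have made 51% of their change in bond order on average, with a synchronicity of 0.87 at the transition state. As to where the saddle point lies between the two sides, the blind forecast that the transition state would be central holds: the saddle point is central.

The energies remain. The calculation finds a reaction energy of 13.3 kcal/mol. For the back reaction it has a reverse barrier of 69.0 kcal/mol above the products' complex. In the forward direction the saddle point stands at a barrier of 82.3 kcal/mol above the reactant. Against that figure, the blind forecast of 76.0 kcal/mol for the barrier came out 6.3 kcal/mol too low.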